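What does this step do to its atoms, and what barrier does it carry?

Take the reaction as drawn, `CS[C:8](=[S:9])[O:2][c:7]1ccc(-c2ccoc2)cc1>>CS[C:8]([S:9][c:7]1ccc(-c2ccoc2)cc1)=[O:2]`, and look at what sits on the reacting atoms: C8 carries a methylthio group besides O2 and S9, and C7 is a carbon of a benzene ring. As drawn, from left to right, this step is a 1,3 shift of an aryl group from oxygen to sulfur in O-aryl thiono compounds. Now let us go through the reactant, `CS[C:8](=[S:9])[O:2][c:7]1ccc(-c2ccoc2)cc1`, one atom at a time. C8 is the carbon of the thiocarbonyl group, with a double bond to S9 and single bonds to O2 and to the sulfur of the methylthio group. S9 has C8 as its one neighbour. O2 links C8 to C7. Besides O2, C7 has two ring carbons as neighbours, and each of these carries a hydrogen. Opposite C7 in the six-membered ring stands a furan-yl group, a five-membered ring joined through a carbon that is not next to the furan oxygen. At C7, C7-O2 breaks and C7-S9 forms. At C8, O2-C8 rises to a double bond and C8-S9 drops to a single bond. The product, `CS[C:8](=[O:2])[S:9][c:7]1ccc(-c2ccoc2)cc1`, has a new carbonyl group at C8, and C7 now bears S9, which bridges the benzene ring and C8.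

Barriers from the reactant at its lowest located minimum, in electronic energy, in the gas phase, on geometries optimised at B3LYP-D3(BJ)/def2-SVP. Between M06-2X/def2-TZVP and ωB97M-V/def2-TZVP this step's barrier moves by -2.4 kcal/mol: from 44.4 kcal/mol to 42.0 kcal/mol. The moves of 253 steps computed alike in its class have the median -2.6 kcal/mol; eight of ten of those steps lie between -2.8 kcal/mol and -2.4 kcal/mol: this step lies at the upper edge of that span. The class's median added to the barrier at M06-2X/def2-TZVP estimates the barrier at ωB97M-V/def2-TZVP for a next step computed alike, 0.2 kcal/mol being the allowance: it held in eight of ten or more of these steps. By themselves this step's two barriers differ by 2.4 kcal/mol; the class's median added gives a sum of 41.8 kcal/mol, 0.2 kcal/mol away: within the allowance. This step belongs to the 253 steps counted.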